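In `CC(=O)[N-:1][N+:8](C)=[CH2:4].CCC[CH:6]=[CH2:9]>>CCC[C@H:6]1[N:1](C(C)=O)[N:8](C)[CH2:4][CH2:9]1`, an acetyl group sits on N1, which carries a formal negative charge, and a methyl group sits on N8, which carries a formal positive charge; C4 is a methylene end, double-bonded to N8 and bearing two hydrogens. The step drawn here, read from left to right, is a 1,3-dipolar cycloaddition of an azomethine imine to an alkene.

The azomethine imine is a chain of three atoms, N1, N8 and C4, in which the two nitrogens are directly bonded to each other, and that link stands in reactant and product alike. The carbonyl carbon of the acetyl group is bonded directly to N1, so the negatively charged end of the chain stands next to a carbonyl group. The other end of the chain, C4, has no substituent beyond its two hydrogens. The alkene carries a propyl chain on C6, which also bears one hydrogen, while C9 is a methylene end with two hydrogens. The two ends of the chain join the two alkene carbons: the methylene carbon C4 bonds to the methylene carbon C9, and N1 bonds to C6, the carbon with the propyl chain. Two bonds form, C4-C9 and N1-C6. C4-N8 drops to a single bond, and C9-C6 drops to a single bond. The transition state has the endo shape. The product `CCC[C@@H:6]1[CH2:9][CH2:4][N:8](C)[N:1]1C(C)=O` holds a new five-membered ring of N1, N8, C4, C9 and C6, with no formal charge on either nitrogen. N1 now bears the acetyl group and C6, and C6 is a stereocentre with the propyl chain and one hydrogen.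

Electronic energies in the gas phase, barriers from the separated molecules; both levels on geometries from B3LYP-D3(BJ)/def2-SVP. 12.6 kcal/mol at M06-2X/def2-TZVP, 12.0 kcal/mol at ωB97M-V/def2-TZVP: this step's barrier moves by -0.6 kcal/mol between the two. The class's own record, 95 steps computed alike: a median move of -0.2 kcal/mol, eight of ten from -0.7 kcal/mol to +0.1 kcal/mol: this step lies inside that span. Between M06-2X/def2-TZVP and ωB97M-V/def2-TZVP the class's median move is small, -0.2 kcal/mol: on a next step of this class computed alike it is the allowance that counts: 0.5 kcal/mol around the barrier at M06-2X/def2-TZVP with the median added, as in eight of ten or more of these steps. For this step the sum is 12.4 kcal/mol and the barrier at ωB97M-V/def2-TZVP 12.0 kcal/mol: 0.4 kcal/mol apart, within the allowance.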